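Take the reaction as drawn, and look at which groups sit on or next to the reacting atoms: `FC(F)(F)[C:5]#[N+:1][O-:9].COC[C:3](C(=O)OC)=[CH2:8]>>COC[C@:3]1(C(=O)OC)[O:9][N:1]=[C:5](C(F)(F)F)[CH2:8]1`. The step drawn here, read from left to right, is a 1,3-dipolar cycloaddition of a nitrile oxide to an alkene.

What do you see on the left? One molecule is a short chain. A trifluoromethyl group stands on C5, a triple bond joins C5 to N1, and N1 carries O9, with a formal positive charge on N1 and a formal negative charge on O9.

And the other molecule? It is an alkene with a methylene end, C8, joined by a double bond to C3. Both remaining positions on C3 are taken: one by a methoxymethyl group, the other by a methyl ester group.

Which atom of the alkene meets which end of the chain? The labels tell you. Two bonds form: C5-C8 links the carbon that bears the trifluoromethyl group to the methylene end, and O9-C3 links the oxygen to the carbon that bears the ether and ester side groups.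

What becomes of the multiple bonds? C8-C3 drops to a single bond, and C5-N1, a triple bond on the left, is a double bond on the right.

What do you get on the right? A ring of five atoms, with C3, O9, N1, C5 and C8 as its members and no formal charge on any of them. C3 now holds four different groups, and the product is drawn with one configuration at that carbon.

All barriers rest on electronic energies from B3LYP-D3(BJ)/def2-SVP; the zero of every barrier is the separated molecules; the structures are the gas-phase ones throughout, and a solvent model is laid on them in single-point calculations. This step's barrier is 2.8 kcal/mol in the gas phase and 3.8 kcal/mol in a conductor-like polarizable continuum model of acetonitrile, a shift of +1.0 kcal/mol with the change of medium. With 1,540 steps of this class counted, eight of ten shifts lie from +0.8 kcal/mol to +3.0 kcal/mol, around a median of +1.6 kcal/mol; this step, itself counted, lies within that span. If a further step of this class is in question, add 1.6 kcal/mol to the value in the gas phase, and the result estimates that step's barrier in the conductor-like model of acetonitrile; that estimate has a margin of 1.4 kcal/mol, the farthest that the span runs from its median; the margin is as wide as the shift scatters in the class and says nothing of a model's accuracy; the margin of this class is larger than half of its median shift (1.4 kcal/mol against 1.6 kcal/mol): in eight of ten counted steps the barrier shifts the same way, by +0.8 kcal/mol at one end and +3.0 kcal/mol at the other. On the present step 2.8 kcal/mol plus 1.6 kcal/mol comes out at 4.4 kcal/mol, while the conductor-like model of acetonitrile gives 3.8 kcal/mol, a distance of 0.6 kcal/mol, inside the margin; without the 1.6 kcal/mol of the rule the gap is 1.0 kcal/mol.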